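Student: What does the barrier of this step come to in two kinds of calculation, and what allowance goes with a next step of its class?

Tutor: Start with the drawing, `CC(=O)[N-:7][N+:9](C)=[CH2:1].C[Se][CH:2]=[CH2:3]>>C[Se][C@H:2]1[N:7](C(C)=O)[N:9](C)[CH2:1][CH2:3]1`. The step drawn here, read from left to right, is a 1,3-dipolar cycloaddition of an azomethine imine to an alkene. Look at the groups on the reacting atoms. The azomethine imine is a chain of three atoms. C1 is a methylene end, double-bonded to N9. N9 bears a methyl group and the positive formal charge. N7 bears an acetyl group and the negative formal charge. The alkene has two carbons. C2 bears the methylseleno group and one hydrogen, and C3 is a methylene end. Two bonds form: C1-C3 joins the methylene ends, and N7-C2 joins the acetyl-bearing nitrogen to the selenium-bearing carbon. C1-N9 drops to a single bond, and so does C3-C2. The product has a new five-membered ring of two nitrogens and three carbons, with neither nitrogen charged, and C2 now bears N7, C3, the methylseleno group and its hydrogen.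

Barriers from the separated molecules, in electronic energy, in the gas phase, on geometries optimised at B3LYP-D3(BJ)/def2-SVP. This step's barrier reads 14.2 kcal/mol at B3LYP/def2-SVP and 3.9 kcal/mol at B3LYP-D3(BJ)/def2-SVP, a move by -10.3 kcal/mol. The class's own record, 339 steps computed alike: a median move of -9.6 kcal/mol, eight of ten from -10.8 kcal/mol to -8.3 kcal/mol: this step lies inside that span. Take what B3LYP/def2-SVP gives for the barrier of a next step computed alike, add the class's median, and the result estimates the B3LYP-D3(BJ)/def2-SVP barrier within an allowance of 1.3 kcal/mol: the sum lay that near in eight of ten or more of the steps counted. This step itself: 14.2 kcal/mol at B3LYP/def2-SVP against 3.9 kcal/mol at B3LYP-D3(BJ)/def2-SVP, 10.3 kcal/mol apart; with the median added 4.6 kcal/mol, 0.7 kcal/mol apart: within the allowance. This step belongs to the 339 steps counted.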